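The bonds that have to be made and broken carry their atom labels in the reaction `O=[C:10]=[NH:5].C#[C:4][CH:6]([OH:7])[NH:9]C>>C#[C:4][C:10](=O)[NH2:5].C[NH:9][CH:6]=[O:7]`. By its class are meant the steps of two public data sets, computed anew, that share its pattern of bonds formed, broken and changed in order between the same elements. C10-C4 and N5-H7 have to be made, and C6-C4 and O7-H7 have to be broken. The first partner, `[NH:5]=[C:10]=O`, is isocyanic acid: its central carbon, C10, is double-bonded to N5 and to an unlabelled oxygen, and N5 carries one hydrogen. The second partner, `C#[C:4][CH:6]([OH:7])[NH:9]C`, is an open-chain alcohol and amine in one. Its C6 carries four substituents: a hydroxyl group made up of O7 and H7, a methylamino group attached through N9, an ethynyl group attached through C4, and one hydrogen. C4 is the inner carbon of that ethynyl group, joined by a triple bond to the terminal alkyne carbon. In this one step, H7 passes from O7 to N5, and the ethynyl group passes from C6 to C10. C10-N5 drops to a single bond, and C6-O7 rises to a double bond. At the saddle point, C10, C4, C6, O7, H7 and N5 form a ring of six atoms; N9, the remaining labelled atom, lies outside that ring. Two molecules leave the step. In the amide `C#[C:4][C:10]([NH2:5])=O`, C10 newly bears the ethynyl group, and N5 bears two hydrogens, one of them the former H7. In the formamide `C[NH:9][CH:6]=[O:7]`, C6 bears its original hydrogen, N9 and a carbonyl oxygen, O7, while N9 keeps its methyl group. The geometries come from B3LYP-D3(BJ)/def2-SVP; the barriers, electronic energies in the gas phase, count from the separated molecules. The barrier of this step: 35.0 kcal/mol at B3LYP/def2-SVP; 28.9 kcal/mol at B3LYP-D3(BJ)/def2-SVP; the move, -6.1 kcal/mol. Its class, 130 steps computed alike, has a median of -6.7 kcal/mol for that change, with eight of ten from -8.1 kcal/mol to -5.5 kcal/mol: this step lies inside that span. Add the class's median to a barrier at B3LYP/def2-SVP: in eight of ten or more of these steps the sum lay within 1.4 kcal/mol of the barrier at B3LYP-D3(BJ)/def2-SVP; on a next step of the class allow for as much. For this step too the sum came within the allowance: 28.3 kcal/mol, 0.6 kcal/mol from its barrier at B3LYP-D3(BJ)/def2-SVP; taken as it is, the barrier at B3LYP/def2-SVP misses that at B3LYP-D3(BJ)/def2-SVP by 6.1 kcal/mol; this step is one of the 130 steps counted.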